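`CC(C)(C)[C:1]1=[CH:6][C:5](=O)[C:3](=[O:2])[N:9]1C`

Two bonds have to break in this molecule: N9-C3 and C3-C5. C3 departs with O2 as `[C-]#[O+]`, and no new bond forms between atoms that were unconnected. The reactant is a five-membered ring. The atoms left behind open to a chain: N9-C1 rises to a double bond, C5-C6 rises to a double bond, and C6-C1 drops to a single bond. For the tert-butyl member the whole change is `CC(C)(C)[C:1]1=[CH:6][C:5](=O)[C:3](=[O:2])[N:9]1C>>CC(C)(C)/[C:1](=[N:9]\C)[CH:6]=[C:5]=O.[C-:3]#[O+:2]`.

The two reactions differ in one group on C1: the tert-butyl member starts from `C[N:9]1[C:3](=[O:2])[C:5](=O)[CH:6]=[C:1]1C(C)(C)C`, the trifluoromethyl member from `C[N:9]1[C:3](=[O:2])[C:5](=O)[CH:6]=[C:1]1C(F)(F)F`. C1 has no atom removed from it and receives none, yet two of the bonds that change order, N9-C1 and C6-C1, end on it, and it stands next to N9, the atom from which C3 departs. No bond inside the group changes. How high is the barrier for each member? How far has each breaking bond come at the transition state, and where does the step end?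

Unless something else is named, an energy here is an electronic energy at ωB97M-V/def2-TZVP on geometries from B3LYP-D3(BJ)/def2-SVP in the gas phase, and a barrier is counted from the reactant at its lowest located minimum. Between the two members, the calculation finds that going from the trifluoromethyl member to the tert-butyl member raises the barrier in electronic energy above the reactant at its lowest located minimum at ωB97M-V/def2-TZVP//B3LYP-D3(BJ)/def2-SVP in the gas phase by 4.1 kcal/mol, from 42.3 kcal/mol to 46.4 kcal/mol.

Now to the transition states. By bond order is meant the Wiberg bond order in the IAO basis, at B3LYP-D3(BJ)/def2-SVP. Where on the path do they stand? The transition state is late in both members. N9 is bonded to C1, the position that carries the group. The bond to ask about then is N9-C3, and with it how evenly the two breaking bonds change: the two members are about the same in the share of its change in bond order that N9-C3 has made and the synchronicity, all at the transition state. Neither C3 nor C5 is bonded to C1. For C3-C5, the share of its change in bond order that C3-C5 has made at the transition state of the trifluoromethyl member, 70%, is smaller than that at the transition state of the tert-butyl member, 79%. Both breaking bonds can also be counted in one figure for each member. On average the two breaking bonds stand at 76% of their change in bond order at the transition state of the tert-butyl member, and on average the two breaking bonds stand at 71% of their change in bond order at the transition state of the trifluoromethyl member.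

The step ends in two separate molecules, `[C-]#[O+]` and an open chain, which is `C/N=C(/C=C=O)C(C)(C)C` in the tert-butyl member and `C/N=C(/C=C=O)C(F)(F)F` in the trifluoromethyl member. How do the two ends compare in energy? In the calculation, the reaction energy in electronic energy between the separate, relaxed molecules of the two sides at ωB97M-V/def2-TZVP//B3LYP-D3(BJ)/def2-SVP in the gas phase for the trifluoromethyl member, 28.5 kcal/mol, is lower than that for the tert-butyl member, 35.2 kcal/mol. A final comparison returns to the barrier: the barrier in electronic energy above the reactant at its lowest located minimum at B3LYP-D3(BJ)/def2-SVP in the gas phase for the tert-butyl member, 47.7 kcal/mol, is higher than that for the trifluoromethyl member, 43.2 kcal/mol.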